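`Cl[C:7]1=[CH:5]C[CH:8]=[CH:4]1.C/[N:9]=[CH:1]/C1CC1`

The one position that varies is the group on C1, and four groups are tried there: cyclopropyl, ethyl, 3-furyl and propyl. What does that single change do to the reaction, and what has to be known to say so? The place to begin is whatever stays the same.

With cyclopropyl on C1, the reaction as drawn is `Cl[C:7]1=[CH:5]C[CH:8]=[CH:4]1.C/[N:9]=[CH:1]/C1CC1>>C[N:9]1[C@@H:5]2C[C@@H:8]([CH:4]=[C:7]2Cl)[C@@H:1]1C1CC1`. The diene `Cl[C:7]1=[CH:5]C[CH:8]=[CH:4]1` is a five-membered carbon ring with chlorine on C7. C7 is double-bonded to C5 and single-bonded to C4, and C4 is double-bonded to C8. C5 and C8, the two ends of the diene, are joined through a methylene carbon. The dienophile `C/[N:9]=[CH:1]/C1CC1` has a double bond between C1 and N9, with a methyl group on N9.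

Two bonds form in every member: C8-C1 and C5-N9. C1-N9 drops to a single bond. C7-C5 drops to a single bond, and so does C8-C4. C4-C7 rises to a double bond, and chlorine stays on C7. At the transition state the reacting atoms form a ring of six atoms: C1, N9, C5, C7, C4 and C8.

What differs sits on C1 alone, outside that ring and bonded directly to one of its atoms. As drawn, the four groups make two pairs. Ethyl and propyl are open chains of two and three carbons, each attached through a methylene carbon. Cyclopropyl and 3-furyl are rings, each attached through a ring carbon: three carbons in cyclopropyl, four carbons and one oxygen in 3-furyl.

Three things need asking. How high is each barrier? Do the two pairs part company? Does a change on C1 show up only at the new bond on that carbon, or also at the new bond on nitrogen?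

Heights mean nothing until their terms are fixed. Here they are: unless the sentence names something else, read every energy as electronic energy at ωB97M-V/def2-TZVP on geometries from B3LYP-D3(BJ)/def2-SVP in the gas phase and every barrier as measured from the separated molecules.

Take one member from each pair: the barrier in electronic energy above the separated molecules at ωB97M-V/def2-TZVP//B3LYP-D3(BJ)/def2-SVP in the gas phase for the cyclopropyl member, 25.2 kcal/mol, and that for the ethyl member, 24.8 kcal/mol, are about the same. The two remaining members make the next comparison, and the barrier in electronic energy above the separated molecules at ωB97M-V/def2-TZVP//B3LYP-D3(BJ)/def2-SVP in the gas phase for the 3-furyl member, 23.8 kcal/mol, and that for the propyl member, 24.3 kcal/mol, are about the same. Across all four stands a range of 1.4 kcal/mol between the lowest and the highest value of the barrier in electronic energy above the separated molecules at ωB97M-V/def2-TZVP//B3LYP-D3(BJ)/def2-SVP in the gas phase in the series. Is that width tied to one way of computing the energy? The method that built the geometries offers a range of 1.6 kcal/mol between the lowest and the highest value of the barrier in electronic energy above the separated molecules at B3LYP-D3(BJ)/def2-SVP in the gas phase in the series.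

A barrier describes only the climb, so what about the far end of the path? For cyclopropyl the calculation arrives at a reaction energy of -18.0 kcal/mol in electronic energy between the separate, relaxed molecules of the two sides at ωB97M-V/def2-TZVP//B3LYP-D3(BJ)/def2-SVP in the gas phase for the cyclopropyl member. Ethyl comes to a reaction energy of -18.9 kcal/mol in electronic energy between the separate, relaxed molecules of the two sides at ωB97M-V/def2-TZVP//B3LYP-D3(BJ)/def2-SVP in the gas phase for the ethyl member. The 3-furyl case stands at a reaction energy of -17.8 kcal/mol in electronic energy between the separate, relaxed molecules of the two sides at ωB97M-V/def2-TZVP//B3LYP-D3(BJ)/def2-SVP in the gas phase for the 3-furyl member. Propyl has a reaction energy of -19.3 kcal/mol in electronic energy between the separate, relaxed molecules of the two sides at ωB97M-V/def2-TZVP//B3LYP-D3(BJ)/def2-SVP in the gas phase for the propyl member.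

Where do the atoms stand at the saddle point? Take the new bond at nitrogen: In rising order of the length of C5-N9 at the transition state: the 3-furyl member, 2.00 Å; the cyclopropyl member, 2.05 Å; the ethyl member, 2.12 Å, and the propyl member, 2.12 Å, about the same. The new bond at C1 needs the same check, and the two ring groups give C8-C1 at 2.22 Å at the transition state of the 3-furyl member and C8-C1 at 2.14 Å at the transition state of the cyclopropyl member. The two chain groups give C8-C1 at 2.11 Å at the transition state of the ethyl member and C8-C1 at 2.11 Å at the transition state of the propyl member.

A distance is one measure, and bond order is a separate one, which needs its own definition: bond orders are Wiberg bond orders in the IAO basis, at B3LYP-D3(BJ)/def2-SVP. How far has each new bond come in the two-carbon chain? C8-C1 stands at 46% of its change in bond order at the transition state of the ethyl member, and C5-N9 stands at 41% of its change in bond order. And in the three-carbon chain? C8-C1 stands at 46% of its change in bond order at the transition state of the propyl member, and C5-N9 stands at 41% of its change in bond order. What about the ring that holds oxygen? C8-C1 stands at 40% of its change in bond order at the transition state of the 3-furyl member, and C5-N9 stands at 48% of its change in bond order. Does any member have its two new bonds level? At the transition state of the cyclopropyl member, C8-C1 and C5-N9 are about equally far along. One last check remains: does the saddle point lie toward either end of the path? The transition state is central in all four members.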